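Look first at the ends of the chain in `Cl/[CH:3]=[CH:4]/[CH:2]=[CH:6]/COC/[CH:7]=[CH:9]/Cl>>Cl[C@H:3]1[CH:4]=[CH:2][C@H:6]2COC[C@H:7]2[C@@H:9]1Cl`. A chlorine sits on C3, at the outer end of the diene C3 to C6, and a second chlorine sits on C9, at the outer end of the C7-C9 double bond. Each of these six carbons carries one hydrogen. C6 and C7 carry the link: a methylene, an oxygen and a second methylene join them, so both reacting parts belong to one molecule. The step drawn here, read from left to right, is an intramolecular Diels-Alder reaction.

The drawing tells a chemist what has to happen. C3-C9 and C6-C7 form. C3-C4, C2-C6 and C9-C7 each drop to a single bond, and C4-C2 rises to a double bond. The product has a six-membered carbon ring, holding both chlorines, fused to a five-membered ring that holds the oxygen. At the saddle point the ring fusion is cis.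

That saddle point and the minima on both sides were optimised at B3LYP-D3(BJ)/def2-SVP. Two further levels were then applied as single points to those same structures. Here the level is B3LYP-D3(BJ)/def2-SVP in the gas phase, energies are told in electronic energy and a barrier is measured from the reactant at its lowest located minimum, save where something else is named. A barrier quoted in a paper always belongs to some level. How much does the number for this step depend on that level, and how high is it at each one?

Take the two further levels in turn. First, in electronic energy in the gas phase, the change from B3LYP-D3(BJ)/def2-SVP to M06-2X/6-31G(d)//B3LYP-D3(BJ)/def2-SVP raises the barrier, counted from the reactant at its lowest located minimum, by 2.5 kcal/mol. Then, in electronic energy in the gas phase, the change from B3LYP-D3(BJ)/def2-SVP to ωB97X-D/def2-TZVP//B3LYP-D3(BJ)/def2-SVP raises the barrier, counted from the reactant at its lowest located minimum, by 6.9 kcal/mol.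

On the climb from the open chain to the saddle point, keeping the structures of the saddle point and of the minima on both sides as B3LYP-D3(BJ)/def2-SVP gave them, the barrier in electronic energy above the reactant at its lowest located minimum in the gas phase is 23.8 kcal/mol at B3LYP-D3(BJ)/def2-SVP, 26.3 kcal/mol at M06-2X/6-31G(d) and 30.7 kcal/mol at ωB97X-D/def2-TZVP.

What about the other end of the path, the bicyclic product against the open chain? The first figure for the whole step is a reaction energy that comes to -37.4 kcal/mol between the reactant and the product, each at its lowest located minimum, in electronic energy at B3LYP-D3(BJ)/def2-SVP in the gas phase. Next comes a reaction energy that comes to -41.5 kcal/mol between the reactant and the product, each at its lowest located minimum, in electronic energy at M06-2X/6-31G(d)//B3LYP-D3(BJ)/def2-SVP in the gas phase. The third figure is a reaction energy that comes to -38.0 kcal/mol between the reactant and the product, each at its lowest located minimum, in electronic energy at ωB97X-D/def2-TZVP//B3LYP-D3(BJ)/def2-SVP in the gas phase.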